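Question: which bonds are made and broken in `C/[CH:1]=[N:5]\[C:2](C)(C)[C:6](N)=O>>C/[CH:1]=[N+:5](/[C:6](N)=O)[C-:2](C)C`, what do two kinds of calculation give for the barrier of this step, and what is to be allowed for on a next step of its class? A carbon-nitrogen bond forms and a carbon-carbon bond breaks: this step and the other members of its class, steps that start from one molecule, taken from two public data sets and computed anew, share this pattern of bonds. The sorting looks at the changing bonds and at which of them share an atom, at nothing beyond in the molecule; the members hold up to 10 non-hydrogen atoms. C6-N5 must be made and C2-C6 must be broken. The reactant is an open-chain imine. C1 is the imine carbon, carrying one hydrogen and a methyl group, and a double bond joins it to N5. The only other substituent on N5 is C2, a quaternary carbon whose four substituents are N5, two methyl groups and C6. As drawn, the methyl group on C1 stands on the same side of the double bond as C2. C6 is the carbonyl carbon of a primary amide group, with a doubly bonded oxygen and an amino group. The product is an isomer of the reactant, an azomethine ylide. Its new bond is C6-N5, which places C6 on the side of N5 opposite the methyl group of C1. N5 now bears C1, C2, C6 and a formal positive charge, and C2 bears two methyl groups, N5 and a formal negative charge. At the saddle point three of the four labelled atoms form a ring, and the fourth lies outside it. The geometries come from B3LYP-D3(BJ)/def2-SVP; the barriers, electronic energies in the gas phase, count from the minimum at the reactant end of the path. From B3LYP-D3(BJ)/def2-SVP to ωB97M-V/def2-TZVP this step's barrier goes from 62.0 kcal/mol to 67.2 kcal/mol: by +5.2 kcal/mol. Among the 297 steps of its class computed alike the median move is -1.9 kcal/mol; between -5.2 kcal/mol and +5.7 kcal/mol lie eight of ten: this step lies inside that span. Here the allowance outweighs the class's median move, -1.9 kcal/mol; for a next step computed alike expect the barrier at ωB97M-V/def2-TZVP within 7.6 kcal/mol of its barrier at B3LYP-D3(BJ)/def2-SVP plus the class's median: in the class itself that held for eight of ten or more of the steps. For this step the sum of 62.0 kcal/mol and the median is 60.1 kcal/mol; the barrier at ωB97M-V/def2-TZVP is 67.2 kcal/mol, 7.1 kcal/mol away, within the allowance; without the median the distance is 5.2 kcal/mol; on this step the median added makes the miss larger, not smaller. This step is one of the 297 steps counted.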